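I start with what is drawn. The reactant is `CO[C:5]([O:9][C@H:3](C(C)C)[CH:2]=[CH2:4])=[CH2:6]`. C5 carries a methoxy group, the terminal methylene C6 through a double bond, and the oxygen O9. O9 is tied to C3. C3 bears an isopropyl group and the vinyl unit made of C2 and C4. I count the chain: C6, C5, O9, C3, C2, C4. Six atoms, with a double bond at each end and the carbon-oxygen single bond in the middle.

Now the product, `CO[C:5](=[O:9])[CH2:6][CH2:4]/[CH:2]=[CH:3]/C(C)C`. C6-C4 forms. O9-C3 breaks. C5-O9 rises to a double bond, and I read a methyl ester there. C3-C2 rises to a double bond, with the isopropyl group still on C3. C6-C5 drops to a single bond. C2-C4 drops to a single bond. In the transition state the reacting atoms form a ring of six atoms, in a boat shape.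

My questions. Where on the path does the transition state lie? Do the two sigma bonds change together or one after the other? How high is the barrier?

I fix the conventions before I walk. On energies: energies are given in electronic energy at B3LYP-D3(BJ)/def2-SVP in the gas phase, unless something else is named, and a barrier is counted from the minimum at the reactant end of the path. On the electronic measures: charges are IAO charges and bond orders are Wiberg bond orders in the IAO basis.

I walk from the reactant end. I watch two things: the gap between the two terminal carbons, and the link from oxygen to the carbon with the isopropyl group. At my opening stop, 26% into the stretch of the path in which the bonds change, the electronic energy at B3LYP-D3(BJ)/def2-SVP in the gas phase stands at 17.8 kcal/mol above the minimum at the reactant end of the path; C6-C4 is 2.69 Å long (bond order 0.12), O9-C3 is 1.77 Å long (0.59).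

Next I want the top itself. In the calculation, the transition state lies at 36% of the stretch of the path in which the bonds change. For its character, judged by how far the bond changes have come, the transition state is early.

I go past the top and look at the same two contacts again, now on the product side. Is the ring of reacting atoms still held by oxygen there, or by carbon? At this stop, 77% into the stretch of the path in which the bonds change, the electronic energy at B3LYP-D3(BJ)/def2-SVP in the gas phase stands at 1.5 kcal/mol above the minimum at the reactant end of the path; C6-C4 is 2.03 Å long (bond order 0.73), O9-C3 is 2.28 Å long (0.08).

Now the question of sequence. The calculation settles it: along the path C6-C4 lags behind O9-C3.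

Is there any stop between the two ends, any intermediate? As computed, the path runs in one stage.

That leaves the height. The path's own top gives a barrier in electronic energy above the minimum at the reactant end of the path at B3LYP-D3(BJ)/def2-SVP in the gas phase that comes to 19.2 kcal/mol. On the same geometries, the second method yields a barrier in electronic energy above the minimum at the reactant end of the path at ωB97M-V/def2-TZVP//B3LYP-D3(BJ)/def2-SVP in the gas phase that comes to 24.9 kcal/mol.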